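Which bonds have to be made and broken in `C[Si](C)(C)[CH:1]=[N+:3]=[N-:4].COC[CH:8]=[CH2:5]>>COC[C@@H:8]1[C@H:1]([Si](C)(C)C)[N:3]=[N:4][CH2:5]1`?

The step drawn here, read from left to right, is a 1,3-dipolar cycloaddition of a diazo compound to an alkene.

What are the two molecules on the left? The diazo compound `C[Si](C)(C)[CH:1]=[N+:3]=[N-:4]` carries a trimethylsilyl group and one hydrogen on C1. Its C1 is doubly bonded to N3; N3 bears a formal positive charge and the terminal N4 a formal negative charge. The alkene `COC[CH:8]=[CH2:5]` has a methoxymethyl group and one hydrogen on C8, while C5 is its methylene end.

Which bonds are new on the product side? C1-C8 forms, joining the carbon of the diazo unit to the inner alkene carbon. N4-C5 forms as well, joining the terminal nitrogen to the methylene end.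

Which bonds are gone? No bond is lost outright. C1-N3 drops to a single bond, and C8-C5 drops to a single bond.

What stands on the right? The single product `COC[C@@H:8]1[C@H:1]([Si](C)(C)C)[N:3]=[N:4][CH2:5]1` is a five-membered ring made up of C1, N3, N4, C5 and C8, and it carries no formal charges. The trimethylsilyl group on C1 and the methoxymethyl group on C8 now stand on adjacent ring atoms, and both of these carbons are drawn as stereocentres with a defined configuration.

Throughout this class two molecules become one; the two reaction energies told here are taken between the separate, relaxed molecules of the two sides, as the product side's energy less the reactant side's; a single level serves throughout, B3LYP-D3(BJ)/def2-SVP in the gas phase, for geometries and harmonic frequencies too.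

A correction of +5.2 kcal/mol leads from this step's reaction energy of -30.3 kcal/mol in electronic energy to -25.1 kcal/mol with zero-point energy.

The correction is a change in zero-point energy, the energy that every vibration keeps even at absolute zero: two molecules end as one, so free motion has turned into further vibrations, and the product side holds more zero-point energy.

For the 22,029 computed steps of whatever class in which two molecules become one, the largest with 28 non-hydrogen atoms, the median of the corrections is +4.5 kcal/mol and four in five fall between +3.4 kcal/mol and +5.6 kcal/mol; a step of an unknown class can go by this: add 4.5 kcal/mol to its electronic reaction energy, give or take 1.1 kcal/mol. That margin comes from the classes counted, most of them cycloadditions, and holds less often outside them.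

In this class by itself 719 steps are counted: a median correction of +4.9 kcal/mol, with four in five from +4.1 kcal/mol to +5.6 kcal/mol; the step told here stands inside that range.

On a further step of the class the estimate of the reaction energy with zero-point energy is its electronic reaction energy plus 4.9 kcal/mol, give or take 0.8 kcal/mol (how far that range reaches from its median); what the margin covers is the correction's spread, not the error of a reaction energy.

Here the rule by the count of molecules yields -25.8 kcal/mol and the calculation -25.1 kcal/mol: a gap of 0.7 kcal/mol, inside that rule's margin of 1.1 kcal/mol.

Worked with the class's median, -30.3 kcal/mol plus 4.9 kcal/mol comes to -25.4 kcal/mol, 0.3 kcal/mol from the computed -25.1 kcal/mol, inside the class's margin of 0.8 kcal/mol; on this step the class's rule is the closer of the two.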